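`C=[C:6]([CH:4]=[O:7])[CH2:1]O`

Both reactants share one skeleton. C6 carries a terminal methylene group, the aldehyde carbon C4 with its oxygen O7, and the saturated carbon C1. The two members, `C=[C:6]([CH:4]=[O:7])[CH2:1]O` and `C=[C:6]([CH:4]=[O:7])[CH2:1]C`, differ only in the group on C1: a hydroxy group in one, a methyl group in the other. C1 is the atom that changes partners. Between reactant and product C1-C6 breaks and C1-O7 forms, while C6-C4 rises to a double bond and C4-O7 drops to a single bond. The labelled reaction of the hydroxy member is `C=[C:6]([CH:4]=[O:7])[CH2:1]O>>C=[C:6]=[CH:4][O:7][CH2:1]O`. The four reacting atoms form a ring of four at the saddle point. The varied group therefore sits directly on an atom that gives up one bond and takes up another.

From the structures alone, the forecaster reasoned that the migrating carbon would carry much positive charge at the transition state, with the negative charge expected to spread over the three-atom fragment it is attached to. The forecaster argued that the barrier should depend mainly on how well the group on that carbon could support the positive charge. An oxygen lone pair next to it was expected to donate strongly, and the methyl group was thought to offer a much weaker support. The forecaster assumed that a contact between the hydroxy hydrogen and the carbonyl oxygen would stabilise the reactant somewhat, and it reasoned that this would give back some of the advantage.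

For the energies, barriers are counted from the reactant as the data set optimised it on its own; unless something else is named they are given in electronic energy, in the gas phase, at B3LYP-D3/TZVP. The energies are the RGD1 data set's own, at B3LYP-D3/TZVP; the set assigned each saddle point to its reaction with a trained classifier and reports no path followed from any of them at a DFT level; bond orders and charges are ours, at B3LYP-D3(BJ)/def2-SVP on the data set's geometries. On the two barriers side by side: the blind forecast that the hydroxy member would have the lower barrier holds: the barrier in electronic energy at B3LYP-D3/TZVP in the gas phase (above the reactant as the data set optimised it on its own) for the hydroxy member, 84.4 kcal/mol, is lower than that for the methyl member, 96.4 kcal/mol. The calculation gives the difference directly: the barrier in electronic energy at B3LYP-D3/TZVP in the gas phase (above the reactant as the data set optimised it on its own) of the hydroxy member lies 12.0 kcal/mol below that of the methyl member. On the size of the gap: the blind forecast of 6.0 kcal/mol for the gap by which the hydroxy member would lie below the other, both barriers taken in electronic energy at B3LYP-D3/TZVP in the gas phase (above the reactant as the data set optimised it on its own), came out 6.0 kcal/mol too small.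

The transition states can now be set side by side, and here bond orders are Wiberg bond orders in the IAO basis and charges are IAO charges, at B3LYP-D3(BJ)/def2-SVP on the data set's geometries. The varied group stands on C1, and the charge there is the natural thing to ask about. The calculation finds that the charge on C1 at the transition state of the hydroxy member, 0.10 e, is more positive than that at the transition state of the methyl member, -0.10 e. By this measure, C1 itself is less positive in both members than the forecaster expected. At the other side of the forming bond, the charge on O7 at the transition state of the methyl member, -0.40 e, is more positive than that at the transition state of the hydroxy member, -0.52 e. The carbon that C1 gives up shows a charge of -0.18 e on C6 at the transition state of the hydroxy member and a charge of -0.20 e on C6 at the transition state of the methyl member.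

On the two bonds of the hydroxy member: at the transition state of the hydroxy member, C1-O7 is less advanced than C1-C6. For the methyl member likewise, at the transition state of the methyl member, C1-O7 is less advanced than C1-C6. According to the calculation, the transition state is central in both members. For the forming bond the calculation gives that C1-O7 at the transition state of the hydroxy member, 2.24 Å, is longer than that bond at the transition state of the methyl member, 2.18 Å. For the products, the calculation gives that the reaction energy in electronic energy at B3LYP-D3/TZVP in the gas phase (between the molecules of the two sides, each as the data set optimised it on its own) for the hydroxy member, 29.3 kcal/mol, is lower than that for the methyl member, 34.2 kcal/mol.

What remains is the breaking bond. The calculation finds that C1-C6 at the transition state of the hydroxy member, 2.66 Å, is longer than that bond at the transition state of the methyl member, 2.51 Å.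

In this pair the lower barrier in electronic energy at B3LYP-D3/TZVP in the gas phase goes with the longer C1-C6 distance at the transition state.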